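`O=Cc1cccc([C:6]#[N+:7][S-:9])c1.[CH:1]#[CH:3]`

We have two bonds to make, C6-C1 and S9-C3, and the drawing asks us to break none outright. Let us put the whole step on the board: `O=Cc1cccc([C:6]#[N+:7][S-:9])c1.[CH:1]#[CH:3]>>O=Cc1cccc(-[c:6]2[n:7][s:9][cH:3][cH:1]2)c1`. The step drawn here, read from left to right, is a 1,3-dipolar cycloaddition of a nitrile sulfide to an alkyne.

Now we read the left side slowly. In `O=Cc1cccc([C:6]#[N+:7][S-:9])c1` a benzene ring carries an aldehyde group and, meta to it, the chain of C6, N7 and S9. C6 is joined to N7 by a triple bond, N7 bears the formal plus charge, and S9 bears the formal minus charge. Its partner, the alkyne `[CH:1]#[CH:3]`, has a triple bond between C1 and C3, and each of these two carbons bears one hydrogen.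

On the right the drawn product `O=Cc1cccc(-[c:6]2[cH:1][cH:3][s:9][n:7]2)c1` holds a new five-membered ring. Walking round it we meet C6, N7, S9, C3 and C1, and then we are back at C6. S9 has one neighbour on the left, N7, and on the right it is bonded to N7 and C3. C6 is bonded to a benzene carbon and N7 on the left, and on the right C1 joins them. The aldehyde group stands apart from all of these atoms, on the benzene ring.

Two conventions go in the corner of the board. The level is B3LYP-D3(BJ)/def2-SVP in the gas phase and the energies are given in electronic energy, unless something else is named; a barrier is counted from the complex of the two partners. Also, by bond order is meant the Wiberg bond order in the IAO basis, by charge the IAO charge.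

We follow two pairs of atoms along the path, C6 with C1 and S9 with C3. At 1% of the stretch of the path in which the bonds change the electronic energy at B3LYP-D3(BJ)/def2-SVP in the gas phase is 9.0 kcal/mol above the complex of the two partners, with C6-C1 at 2.60 Å (bond order 0.07), S9-C3 at 2.96 Å (0.08).

Where does the transition state lie? The transition state lies at 22% of the stretch of the path in which the bonds change.

How high is it? In the calculation we have a barrier of 12.6 kcal/mol in electronic energy above the complex of the two partners at B3LYP-D3(BJ)/def2-SVP in the gas phase, and right beside it stands a barrier of 15.1 kcal/mol in electronic energy above the complex of the two partners at ωB97M-V/def2-TZVP//B3LYP-D3(BJ)/def2-SVP in the gas phase.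

How far have the bond changes come at that point? Judged by how far the bond changes have come, the transition state is early. The path runs in one stage.

We return to our two pairs, C6 with C1 and S9 with C3. At 25% of the stretch of the path in which the bonds change the electronic energy at B3LYP-D3(BJ)/def2-SVP in the gas phase is 12.4 kcal/mol above the complex of the two partners, with C6-C1 at 2.23 Å (bond order 0.29), S9-C3 at 2.75 Å (0.26). The point at 25% of that stretch is not the path's end: its energy stands 89.8 kcal/mol above the minimum at the product end of the path. For the whole step we have a -77.4 kcal/mol reaction energy in electronic energy between the minima at the two ends of the path at B3LYP-D3(BJ)/def2-SVP in the gas phase.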